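Look at the reactant, `CC(C)(C)OC(=O)[C@H:3]([C:9]#[CH:8])[O:4][CH:1]=[CH2:2]`, and ask yourself what sits on the reacting atoms. C3 carries three things: the tert-butyl ester group, the ethynyl group made of C9 and C8, and the oxygen O4. O4 in turn carries the vinyl group made of C1 and C2. Count along the chain from C2 through C1, O4, C3 and C9 to C8 and you have six atoms, with C2 and C8 as the two ends. What has to happen to reach `CC(C)(C)OC(=O)[CH:3]=[C:9]=[CH:8][CH2:2][CH:1]=[O:4]`? C2-C8 forms and O4-C3 breaks. C1-O4 rises to a double bond, and so does C3-C9, while C2-C1 drops to a single bond and C9-C8 drops from a triple to a double bond. The product is an aldehyde at one end and an allene next to the ester group at the other.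

What would you say about the energies with only these drawings in hand? The forecaster pictured one pericyclic event around the six atoms, and it expected no intermediate. The forecaster reasoned that the ester group on C3 should ease the loss of the bond to oxygen. It thought that an alkyne as partner would make the ring harder to reach than an allyl group would. For the reaction energy, the forecaster argued that a new carbonyl group and a new carbon-carbon single bond should pay well, but it expected the cumulated double bonds of the allene to take back part of that gain.

Now you need a convention before any value is quoted: what follows is electronic energy at ωB97M-V/def2-TZVP on geometries from B3LYP-D3(BJ)/def2-SVP in the gas phase wherever nothing else is named, with each barrier counted from the reactant at its lowest located minimum. At the saddle point the reacting atoms form a ring of six atoms, with the ester carbonyl group s-cis to the forming C3-C9 double bond. How high does it lie? The calculation finds a 31.2 kcal/mol barrier in electronic energy above the reactant at its lowest located minimum at ωB97M-V/def2-TZVP//B3LYP-D3(BJ)/def2-SVP in the gas phase. The blind forecast of 30.0 kcal/mol for the barrier in electronic energy above the reactant at its lowest located minimum at ωB97M-V/def2-TZVP//B3LYP-D3(BJ)/def2-SVP in the gas phase was 1.2 kcal/mol too low, which counts as a hit. On the other side of the saddle point you arrive at a reaction energy of -25.8 kcal/mol in electronic energy between the separate, relaxed molecules of the two sides at ωB97M-V/def2-TZVP//B3LYP-D3(BJ)/def2-SVP in the gas phase. As for that product side, the blind forecast of -13.0 kcal/mol for the reaction energy in electronic energy between the separate, relaxed molecules of the two sides at ωB97M-V/def2-TZVP//B3LYP-D3(BJ)/def2-SVP in the gas phase was 12.8 kcal/mol too high.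

From where did we count? Take another starting point on the same path and you get a 29.5 kcal/mol barrier in electronic energy above the minimum at the reactant end of the path at ωB97M-V/def2-TZVP//B3LYP-D3(BJ)/def2-SVP in the gas phase.

Next, keep the geometries and change the level: the barrier in electronic energy above the reactant at its lowest located minimum in the gas phase, always with the saddle point and the minima on both sides as optimised at B3LYP-D3(BJ)/def2-SVP, comes to 25.4 kcal/mol at B3LYP-D3(BJ)/def2-SVP, 31.2 kcal/mol at M06-2X/6-31G(d), 26.8 kcal/mol at PBE0-D3(BJ)/def2-TZVP and 31.2 kcal/mol at ωB97M-V/def2-TZVP. Against the geometry's own level, going from B3LYP-D3(BJ)/def2-SVP to M06-2X/6-31G(d)//B3LYP-D3(BJ)/def2-SVP, in electronic energy in the gas phase, raises the barrier, counted from the reactant at its lowest located minimum, by 5.8 kcal/mol. Likewise, going from B3LYP-D3(BJ)/def2-SVP to PBE0-D3(BJ)/def2-TZVP//B3LYP-D3(BJ)/def2-SVP, in electronic energy in the gas phase, raises the barrier, counted from the reactant at its lowest located minimum, by 1.4 kcal/mol.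

What does a surrounding medium do? For toluene, going from the gas phase to the SMD (solvation model based on density) continuum model of toluene at B3LYP-D3(BJ)/def2-SVP, in electronic energy, moves the barrier, counted from the reactant at its lowest located minimum, by 0.8 kcal/mol, which counts as about the same. For acetonitrile, going from the gas phase to the SMD (solvation model based on density) continuum model of acetonitrile at B3LYP-D3(BJ)/def2-SVP, in electronic energy, moves the barrier, counted from the reactant at its lowest located minimum, by 0.7 kcal/mol, which counts as about the same.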